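Which groups sit on the reacting atoms in `Clc1ccccc1[C:8](=[CH2:7])[N-:3][N+:5]#[C:6]c1ccccc1>>Clc1ccccc1[C:8]1=[N:3][N:5]=[C:6](c2ccccc2)[CH2:7]1`? C8 carries a phenyl ring with a chlorine atom on the ring carbon next to the point of attachment. C6 carries an unsubstituted phenyl ring. C7 is a methylene end, with two hydrogens and a double bond to C8.

The step drawn here, read from left to right, is a 1,5-electrocyclisation of an N-vinyl nitrile imine.

How are the reacting atoms joined in the reactant? They form an open chain of five atoms: C7, C8, N3, N5, C6. C7 is doubly bonded to C8, C8 is singly bonded to N3, N3 is singly bonded to N5, and N5 is triply bonded to C6. N3 bears a formal negative charge and N5 a formal positive charge, and the molecule as a whole is neutral. Both ends of the chain are carbon atoms.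

Which bonds change? C6-C7 forms and joins the two ends of the chain. N3-C8 rises to a double bond. C8-C7 drops to a single bond. C6-N5 is drawn triple in the reactant and double in the product. No hydrogen moves, and no bond is marked as breaking.

What is new in the product? It holds a five-membered ring with two adjacent nitrogen atoms, and it has no formal charges. C8 now bears the chlorinated phenyl ring and a double bond to N3, C6 bears its phenyl ring and a double bond to N5, and C7 is a ring methylene group joining the two.

Barriers from the reactant at its lowest located minimum, in electronic energy, in the gas phase, on geometries optimised at B3LYP-D3(BJ)/def2-SVP. This step's barrier reads 15.3 kcal/mol at B3LYP-D3(BJ)/def2-SVP and 14.3 kcal/mol at B3LYP-D3(BJ)/def2-TZVP, a move by -1.0 kcal/mol. Its class, 52 steps computed alike, has a median of -1.1 kcal/mol for that change, with eight of ten from -1.4 kcal/mol to -0.9 kcal/mol: this step lies inside that span. The barrier at B3LYP-D3(BJ)/def2-SVP with the class's median added came within 0.3 kcal/mol of the barrier at B3LYP-D3(BJ)/def2-TZVP in eight of ten or more of these steps: allow for as much on a next step of the class. This step's own sum, 14.2 kcal/mol, misses its barrier at B3LYP-D3(BJ)/def2-TZVP by 0.1 kcal/mol: within the allowance; taken as it is, the barrier at B3LYP-D3(BJ)/def2-SVP misses that at B3LYP-D3(BJ)/def2-TZVP by 1.0 kcal/mol; this step is itself among the 52 steps counted.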